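The cyclopentyl member is drawn as `C1CCC([C:4]([CH:3]=[C:7]=[O:10])=[O:8])C1.C[C:2]#[CH:6]>>C[c:2]1[c:7](=[O:10])[cH:3][c:4](C2CCCC2)[o:8][cH:6]1`, and the 4-pyridyl member as `c1cc([C:4]([CH:3]=[C:7]=[O:10])=[O:8])ccn1.C[C:2]#[CH:6]>>C[c:2]1[c:7](=[O:10])[cH:3][c:4](-c2ccncc2)[o:8][cH:6]1`. The two reactions drawn here belong to one class: read from left to right, each is a [4+2] cycloaddition of an alpha-oxoketene with an alkyne to a 4H-pyran-4-one.

The two structures differ at one position, the group on C4: a saturated cyclopentyl ring in the cyclopentyl member, and a pyridine ring, bonded through the carbon para to its nitrogen, in the 4-pyridyl member. All else is common to both reactions. In each oxoketene, C4 is a ketone carbon that bears O8 and is bonded to C3, a carbon with one hydrogen; C3 is doubly bonded to C7, the ketene carbon, which carries O10. The partner is propyne, whose C2 bears the methyl group and whose C6 bears the terminal hydrogen. Two bonds form: O8-C6 and C7-C2. No bond breaks outright as drawn: O8-C4 drops to a single bond, C4-C3 rises to a double bond, C3-C7 drops to a single bond and C6-C2 drops to a double bond. The varied group thus sits on C4, an atom that acquires no new neighbour, directly next to O8, which does. Each product holds a six-membered ring of five carbons and one oxygen. In it, C7 is a ketone carbon carrying O10, C2 keeps the methyl group and C4 keeps the varied group.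

A gap is called only where it is larger than 1.0 kcal/mol; both members' barriers are counted from the separated molecules; the level B3LYP-D3(BJ)/def2-SVP and the gas phase apply to every barrier here; one set of geometries, from B3LYP-D3(BJ)/def2-SVP, serves both kinds of energy, and the harmonic frequencies come from there too; 298.15 K and 1 atm, ideal gas, are the conditions of the free energies; the free energy, unlike the electronic energy, counts that two separate molecules give up free motion to reach one saddle point. In electronic energy the calculation gives 18.1 kcal/mol for the cyclopentyl member and 16.0 kcal/mol for the 4-pyridyl member; the gap is 2.1 kcal/mol, and the lower barrier is the 4-pyridyl member's. In free energy one finds a barrier of 30.5 kcal/mol for the cyclopentyl member and of 28.8 kcal/mol for the 4-pyridyl member; the gap is 1.7 kcal/mol, and the lower barrier is the 4-pyridyl member's. The barriers move by +12.4 kcal/mol for the cyclopentyl member and by +12.8 kcal/mol for the 4-pyridyl member between electronic energy and free energy: the gap (the 4-pyridyl member's barrier less the cyclopentyl member's) goes from -2.1 kcal/mol to -1.7 kcal/mol and so moves by 0.4 kcal/mol. For the 299 pairs counted in this class, which 216 reactions make up, the sizes of the moves have these medians: 12.7 kcal/mol for a barrier, 0.5 kcal/mol for a gap; for eight of ten gaps the move is 0.8 kcal/mol or less; among the 196 pairs with a called gap in electronic energy the order is the same in free energy for 170, the other way round for none and too close to call for 26; the count takes in this pair too. Where a further pair of the class comes in, what the gap is in electronic energy serves as the estimate in free energy, and eight of ten stay within 0.8 kcal/mol of that; the barriers themselves move at least twice as far: 12.7 kcal/mol in the median against 0.5 kcal/mol; these numbers are on the change of the kind of energy alone, not on how true the harmonic treatment is. For this pair the gap's move is 0.4 kcal/mol: within the 0.8 kcal/mol that covers eight cases of ten; the 4-pyridyl member has the lower barrier in electronic energy and in free energy alike: the order holds.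

How often such an estimate holds was counted on some computed cases of the class; for further cases it may hold less often.

On the same geometries the more reliable ωB97M-V/def2-TZVP gives electronic barriers of 25.8 kcal/mol for the cyclopentyl member and 24.2 kcal/mol for the 4-pyridyl member.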